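How high is the barrier of this step, and what does that number mean?

Look at the drawing: `C[C:8](=O)[O:1]/[C:6](C)=[N:7]/c1ccccc1F>>C[C:8](=O)[N:7](c1ccccc1F)[C:6](C)=[O:1]`. C8 carries a methyl group and a carbonyl oxygen, and O1 links it to C6. C6 carries a methyl group and a double bond to N7. N7 carries a phenyl ring with fluorine at the ortho position. Across the step, N7-C8 forms and O1-C8 breaks. C6-O1 rises to a double bond and C6-N7 drops to a single bond.

As drawn, from left to right, this step is a Mumm rearrangement.

From the structures one would expect an addition-elimination flow at the ester carbonyl, and that kind of transfer should be sluggish. The forecaster reasoned that the fluorophenyl ring would make N7 a weaker nucleophile. The developing double bond between C6 and O1 should stabilise the charge building on O1. The forecaster judged that the barrier would sit somewhat above what a reaction near room temperature needs. For the energy of the whole step, the forecaster reasoned that trading an ester and an imine for an amide and a second amide carbonyl would be a clear gain. Two acetyl groups and an aryl ring on one nitrogen should offset only part of that gain. The step should be distinctly downhill.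

Before any number, fix the terms: energies are given in electronic energy at ωB97M-V/def2-TZVP//B3LYP-D3(BJ)/def2-SVP in the gas phase, unless something else is named, and a barrier is counted from the reactant at its lowest located minimum. On that count the calculation finds an 18.6 kcal/mol barrier in electronic energy above the reactant at its lowest located minimum at ωB97M-V/def2-TZVP//B3LYP-D3(BJ)/def2-SVP in the gas phase. The blind forecast of 28.0 kcal/mol for the barrier in electronic energy above the reactant at its lowest located minimum at ωB97M-V/def2-TZVP//B3LYP-D3(BJ)/def2-SVP in the gas phase came out 9.4 kcal/mol too high. Counting from the other starting point, the path offers an 18.6 kcal/mol barrier in electronic energy above the minimum at the reactant end of the path at ωB97M-V/def2-TZVP//B3LYP-D3(BJ)/def2-SVP in the gas phase.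

Now vary the level of theory: on the geometries optimised at B3LYP-D3(BJ)/def2-SVP, the saddle point's and those of the minima on both sides, the barrier in electronic energy above the reactant at its lowest located minimum in the gas phase comes to 16.6 kcal/mol at B3LYP-D3(BJ)/def2-SVP, 16.8 kcal/mol at B3LYP/6-31G(d), 16.4 kcal/mol at B3LYP-D3(BJ)/6-31G(d), 16.5 kcal/mol at PBE0-D3(BJ)/def2-SVP and 18.6 kcal/mol at ωB97M-V/def2-TZVP. Set against the geometry's own level, in electronic energy in the gas phase, the change from B3LYP-D3(BJ)/def2-SVP to B3LYP/6-31G(d)//B3LYP-D3(BJ)/def2-SVP moves the barrier, counted from the reactant at its lowest located minimum, by 0.2 kcal/mol, which counts as about the same. Then, in electronic energy in the gas phase, the change from B3LYP-D3(BJ)/def2-SVP to B3LYP-D3(BJ)/6-31G(d)//B3LYP-D3(BJ)/def2-SVP moves the barrier, counted from the reactant at its lowest located minimum, by 0.2 kcal/mol, which counts as about the same. The third comparison runs the same way: in electronic energy in the gas phase, the change from B3LYP-D3(BJ)/def2-SVP to PBE0-D3(BJ)/def2-SVP//B3LYP-D3(BJ)/def2-SVP moves the barrier, counted from the reactant at its lowest located minimum, by 0.1 kcal/mol, which counts as about the same.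

Solvent comes last, and the continuum models enter one at a time. Going from the gas phase to a conductor-like polarizable continuum model of acetonitrile at B3LYP-D3(BJ)/def2-SVP, in electronic energy, moves the barrier, counted from the reactant at its lowest located minimum, by 0.5 kcal/mol, which counts as about the same. With the second acetonitrile model, going from the gas phase to the SMD (solvation model based on density) continuum model of acetonitrile at B3LYP-D3(BJ)/def2-SVP, in electronic energy, moves the barrier, counted from the reactant at its lowest located minimum, by 0.9 kcal/mol, which counts as about the same. Toluene gets both treatments as well: going from the gas phase to a conductor-like polarizable continuum model of toluene at B3LYP-D3(BJ)/def2-SVP, in electronic energy, moves the barrier, counted from the reactant at its lowest located minimum, by 0.3 kcal/mol, which counts as about the same, and going from the gas phase to the SMD (solvation model based on density) continuum model of toluene at B3LYP-D3(BJ)/def2-SVP, in electronic energy, moves the barrier, counted from the reactant at its lowest located minimum, by 1.0 kcal/mol, which counts as about the same.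

Now to where the step leads. The step shows a reaction energy in electronic energy between the minima at the two ends of the path at B3LYP-D3(BJ)/def2-SVP in the gas phase that comes to -14.5 kcal/mol. The path has a reaction energy in electronic energy between the minima at the two ends of the path at ωB97M-V/def2-TZVP//B3LYP-D3(BJ)/def2-SVP in the gas phase that comes to -13.3 kcal/mol. The reaction comes with a reaction energy in electronic energy between the separate, relaxed molecules of the two sides at ωB97M-V/def2-TZVP//B3LYP-D3(BJ)/def2-SVP in the gas phase that comes to -13.3 kcal/mol. The blind forecast of -16.0 kcal/mol for the reaction energy in electronic energy between the separate, relaxed molecules of the two sides at ωB97M-V/def2-TZVP//B3LYP-D3(BJ)/def2-SVP in the gas phase came out 2.7 kcal/mol too low.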